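What happens in the step `C[C:1]1=[CH:6][C@@H:2]2[C:10](=O)[O:3][C@H:11]1[CH:7]=[C:9]2c1cccs1>>C[c:1]1[cH:6][cH:2][c:9](-c2cccs2)[cH:7][cH:11]1.O=[C:10]=[O:3]`, and how high is its barrier?

Start with the reactant, `C[C:1]1=[CH:6][C@@H:2]2[C:10](=O)[O:3][C@H:11]1[CH:7]=[C:9]2c1cccs1`, and read what stands around the atoms in play. C2 and C11 are the two bridgeheads of a bicyclic skeleton, and each carries one hydrogen. Three bridges of two atoms each join them. One bridge is the ester unit: C2 is bonded to the carbonyl carbon C10, C10 to the ring oxygen O3, and O3 to C11. The second bridge runs through C6 and C1, with a double bond between them, and C1 bears the methyl group. The third runs through C9 and C7, again with a double bond, and C9 bears the thiophene ring, attached through the ring carbon next to sulfur. So the methyl group stands next to C11, the bridgehead with the oxygen, and the thiophene ring stands next to C2, the bridgehead with the carbonyl carbon.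

Now read the right-hand side, `C[c:1]1[cH:6][cH:2][c:9](-c2cccs2)[cH:7][cH:11]1` and `O=[C:10]=[O:3]`. The ester bridge leaves as a unit: C10, O3 and the carbonyl oxygen make up carbon dioxide. For that, two bonds break, C2-C10 and C11-O3, and O3-C10 rises to a double bond. The other two bridges and the two bridgeheads already form a six-membered ring in the reactant, and that ring becomes the benzene ring of the product. C2 and C11 each keep their hydrogen. C2-C6, C2-C9, C1-C11 and C11-C7 gain double-bond character, and C6-C1 and C9-C7, drawn as double bonds in the reactant, become bonds of the same benzene ring. The methyl group on C1 and the thiophene ring on C9 stand para to each other in the product. What remains is the height of the barrier on the way there.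

Energies are electronic, at B3LYP-D3(BJ)/def2-SVP; the barrier is counted from the minimum at the reactant end of the path; each number in a solvent rests on single points at the gas-phase geometries and is set against the gas phase; 0.5 kcal/mol or less counts as about the same. For this step the calculation finds a barrier of 14.4 kcal/mol in the gas phase. For acetonitrile, the conductor-like model lowers the barrier by 1.7 kcal/mol; SMD lowers it by 1.2 kcal/mol. For toluene, the conductor-like model lowers the barrier by 0.9 kcal/mol; SMD lowers it by 0.6 kcal/mol. Of the two solvents in the conductor-like model, acetonitrile gives the lower barrier, by 0.8 kcal/mol. The charges are IAO charges. The labelled atoms as drawn are the ring carbons C1, C2, C6, C7, C9 and C11, the carbonyl carbon C10 and the ring oxygen O3; at them C2-C10 and C11-O3 break, O3-C10 rises to a double bond, and C2-C6, C2-C9, C1-C11, C11-C7, C6-C1 and C9-C7 change their bond order. The labelled atoms bear about as much charge, whatever its sign, at the transition state as at the reactant end of the path. Of every 100 steps computed alike whose labelled atoms bear about as much charge, signs aside, at the transition state, acetonitrile in the conductor-like model lowers the barrier in 46, leaves it about the same in 36 and raises it in 18: this step is one of the 46 with the lower barrier; in SMD acetonitrile lowers this step's barrier.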